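Question: in `O=[CH:9][NH:1]C1CC1>>[H][H].O=[C:9]=[N:1]C1CC1`, which bonds have to be made and broken among H9, H1, C9 and N1, and what stands at those atoms as drawn?

What changes in this step is this: a hydrogen-hydrogen bond forms, a carbon-hydrogen bond breaks, a hydrogen-nitrogen bond breaks and a carbon-nitrogen single bond becomes a double bond; the class of this step holds steps that start from one molecule, taken from two public data sets and computed anew, that share one pattern of such changes with it. Of a structure only the changing bonds, and which of them have an atom in common, decide on membership; 8 non-hydrogen atoms is the largest member's size.

H9-H1 has to be made, C9-H9 and N1-H1 have to be broken, and C9-N1 rises to a double bond. The reactant is the formamide of cyclopropylamine. C9 is its carbonyl carbon: it carries H9, a doubly bonded oxygen and N1. N1 carries H1, C9 and a cyclopropyl group, a ring of three carbons bound to N1 through one of them. H9 and H1 stand on neighbouring atoms, one at each end of C9-N1. At the saddle point H9, H1, N1 and C9 make up a ring of four atoms. The products are dihydrogen, held by the new H9-H1 bond, and cyclopropyl isocyanate, in which C9 bears two double bonds, one to oxygen and one to N1, and N1 bears C9 and the cyclopropyl group with no hydrogen left.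

The two barriers told here count from the minimum at the reactant end of the path; in this class one molecule passes through the saddle point; all at B3LYP-D3(BJ)/def2-SVP in the gas phase, the geometries and harmonic frequencies too. A barrier with zero-point energy is the electronic barrier plus the change in the energy that vibrations retain at absolute zero. With zero-point energy the barrier of this step reads 74.2 kcal/mol, in electronic energy 80.9 kcal/mol: they differ by the correction, -6.7 kcal/mol. The class is counted over 50 steps: their median correction is -6.8 kcal/mol, and four in five of them fall between -8.1 kcal/mol and -6.3 kcal/mol; the step told here lies inside that range. With only the electronic barrier of a further step in hand: take off 6.8 kcal/mol, keep 1.3 kcal/mol as margin; at least four of five counted steps lay inside. Here: 80.9 kcal/mol less 6.8 kcal/mol leaves 74.1 kcal/mol, against 74.2 kcal/mol computed: 0.1 kcal/mol apart, inside the margin.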